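The 4-cyanophenyl member: `[CH3:3][OH:6].N#Cc1ccc(C[CH:5]=[O:1])cc1>>[CH2:3]=[O:6].N#Cc1ccc(C[CH2:5][OH:1])cc1`

The isopropoxy member: `[CH3:3][OH:6].CC(C)OC[CH:5]=[O:1]>>[CH2:3]=[O:6].CC(C)OC[CH2:5][OH:1]`

As drawn, from left to right, either reaction is an uncatalysed transfer of two hydrogens from an alcohol to a carbonyl group.

The single change between the two structures is the group on the methylene carbon bonded to C5. In the 4-cyanophenyl member that carbon bears a benzene ring, and a cyano group stands on the ring carbon para to the methylene. In the isopropoxy member the same carbon bears an ether oxygen, which links it to an isopropyl group. Either group is attached one atom away from C5, and neither group holds an atom whose bonds change. The alcohol in both members is methanol, with C3 bonded to H3 and to O6, and O6 bonded to H6. The other molecule is in each case an aldehyde, with C5 double-bonded to O1. In both members H3-C5 forms and H6-O1 forms, while H3-C3 breaks and O6-H6 breaks. C3-O6 rises to a double bond, and C5-O1 drops to a single bond. The products are formaldehyde and a primary alcohol in which C5 carries the former H3 and O1 carries the former H6. That alcohol bears the 4-cyanophenyl group in one member and the isopropoxy group in the other.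

Both members' barriers are counted from the separated molecules; at 1.0 kcal/mol or less a gap counts as too close to call; the barriers are told at B3LYP-D3(BJ)/def2-SVP, in the gas phase, all of them; each structure is optimised at B3LYP-D3(BJ)/def2-SVP, and the harmonic frequencies are computed on it at the same level; for the free energies every molecule counts as an ideal gas at 1 atm and 298.15 K; at the saddle point the two molecules move as one: of two molecules' translation and rotation only one molecule's is left, and the free energy counts that loss where the electronic energy does not.

In electronic energy the barrier is 19.7 kcal/mol for the 4-cyanophenyl member and 19.5 kcal/mol for the isopropoxy member: 0.2 kcal/mol apart, and so too close to call.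

In free energy the calculation gives 30.0 kcal/mol for the 4-cyanophenyl member and 28.6 kcal/mol for the isopropoxy member; the isopropoxy member's is the lower by 1.4 kcal/mol.

Going from electronic energy to free energy, the barrier of the 4-cyanophenyl member moves by +10.3 kcal/mol, that of the isopropoxy member by +9.1 kcal/mol; the gap, the isopropoxy member's barrier less the 4-cyanophenyl member's, goes from -0.2 kcal/mol to -1.4 kcal/mol: a move of 1.2 kcal/mol.

Among 250 counted pairs that 226 reactions of the class form, 9.8 kcal/mol is the median size of a barrier's move and 0.5 kcal/mol that of a gap's; eight of ten gaps move by 0.9 kcal/mol or less; where the gap is called in electronic energy, in 136 pairs, the order holds in free energy in 110, turns in none and is too close to call in 26; this pair is one of those counted.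

With a further pair of the class in view, carry the gap over from electronic energy to free energy unchanged and allow 0.9 kcal/mol, which covers eight cases of ten; a barrier by itself moves by 9.8 kcal/mol in the median, at least twice as far as a gap (0.5 kcal/mol); the 0.9 kcal/mol comes from the spread of the gaps' moves and holds nothing of the error of the harmonic treatment.

Worked on this pair: a move of 1.2 kcal/mol, beyond the 0.9 kcal/mol that eight of ten keep; and an order that cannot be called in electronic energy is called in free energy: the lower barrier is the isopropoxy member's.

How often such an estimate holds was counted on some computed cases of the class; for further cases it may hold less often.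

B3LYP-D3(BJ)/def2-SVP puts the electronic barriers too low: on the same geometries ωB97M-V/def2-TZVP gives 29.3 kcal/mol for the 4-cyanophenyl member and 28.4 kcal/mol for the isopropoxy member.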